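How close must the end nitrogen of a diazo group stand to a distant alkene carbon at the top of the path? The step as drawn is `C[C:2](/[CH:3]=[CH:7]/C1CC1)=[N+:9]=[N-:4]>>C[C:2]1=[CH:3][C@H:7](C2CC2)[N:4]=[N:9]1`.

The step drawn here, read from left to right, is a 1,5-electrocyclisation of a vinyldiazo compound to a 3H-pyrazole.

Read the structures along the chain. C2 carries a methyl group and the diazo unit, with N9 attached to C2 and N4 at the end. C3 links C2 to C7, and C7 bears the cyclopropyl ring. The product carries a five-membered ring of three carbons and two nitrogens.

Which bonds have to change? One bond forms: C7-N4. C3-C2 rises to a double bond. C7-C3 drops to a single bond, and C2-N9 drops to a single bond. N9-N4 is drawn double on both sides. How far has each of these bonds moved at the saddle point?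

The distance comes in here: the optimised structure has a C7-N4 distance of 2.25 Å at the transition state, set beside a C7-N4 distance of 1.48 Å at the product end of the path. The saddle point is early.

The bond orders are of Wiberg's kind, in the IAO basis and the charges are IAO charges, at B3LYP-D3(BJ)/def2-SVP. The new bond has a C7-N4 bond order of 0.41 at the transition state, and C7-N4 has covered 36% of the way to its product bond order. The carbon chain has a C3-C2 bond order of 1.44 and a C7-C3 bond order of 1.40. Toward the nitrogens there is a C2-N9 bond order of 1.21 and an N9-N4 bond order of 2.09.

Does either end of the new bond take up charge on the way? C7 carries -0.15 e on C7 at the reactant end of the path and then -0.16 e on C7 at the transition state. N4 carries -0.15 e on N4 at the reactant end of the path and then -0.13 e on N4 at the transition state.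

Does anything interrupt the path? The path runs in one stage.

How high is the climb? What follows is free energy (harmonic, 1 atm) at ωB97M-V/def2-TZVP on geometries from B3LYP-D3(BJ)/def2-SVP in the gas phase, with each barrier counted from the minimum at the reactant end of the path, wherever nothing else is named. The calculation arrives at a barrier of 24.1 kcal/mol at ωB97M-V/def2-TZVP//B3LYP-D3(BJ)/def2-SVP in the gas phase, in free energy (harmonic, 1 atm), above the minimum at the reactant end of the path.

Where does the step end? The ring closes with a -12.9 kcal/mol reaction energy at ωB97M-V/def2-TZVP//B3LYP-D3(BJ)/def2-SVP in the gas phase, in free energy (harmonic, 1 atm), between the minima at the two ends of the path.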